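In `C[CH:6]=[CH2:4].NC(=O)C[CH:7]=O>>C[CH:6]([C:7](=O)CC(N)=O)[CH3:4]`, a methyl group and one hydrogen sit on C6 of the alkene, two hydrogens sit on C4 at the other end of its double bond, and a methylene group carrying a primary amide sits on the aldehyde carbon C7. What changes in this step is this: a carbon-carbon bond forms, a carbon-hydrogen bond forms, a carbon-hydrogen bond breaks and a carbon-carbon double bond becomes a single bond; the class of this step holds steps that start from two molecules, taken from a public data set and computed anew, that share one pattern of such changes with it. The class takes in which changing bonds share an atom and leaves out all else in a structure; in size the members go up to 10 non-hydrogen atoms.

The alkene is propene, and its partner is an aldehyde of three carbons in the chain, with the amide carbon at the end opposite C7. Besides that methylene group, C7 bears the carbonyl oxygen and the aldehyde hydrogen H7. Neither molecule carries a formal charge. The new carbon-carbon bond C6-C7 forms between the alkene carbon that bears the methyl group and the aldehyde carbon. H7 goes the other way round the four reacting atoms: C7-H7 breaks and C4-H7 forms, placing this hydrogen on the alkene carbon that has no carbon substituent other than C6. C6-C4 drops to a single bond. At the saddle point, C4, C6, C7 and H7 form a ring of four atoms. In the product, C7 is a ketone carbon bonded to C6, while C4 is a methyl group, which leaves C6 with two methyl groups, one hydrogen and C7.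

In this class two molecules meet at the saddle point; level, geometries and harmonic frequencies: B3LYP-D3(BJ)/def2-SVP; ideal gases, 298.15 K, 1 atm each; barriers count from the separated molecules. To reach a free energy of activation the electronic barrier is corrected for zero-point energy, for thermal enthalpy and, through minus the temperature times its change, for entropy. This step's barrier: 45.2 kcal/mol in electronic energy, 58.8 kcal/mol in free energy; the correction is +13.6 kcal/mol. Taken alone the entropy term amounts to +13.9 kcal/mol; joining two freely moving molecules into one unit at the saddle point trades translation and rotation for vibration. 72 steps counted for the class: a median correction of +12.5 kcal/mol, four in five between +10.0 kcal/mol and +14.5 kcal/mol; this step's correction lies inside that range. Adding 12.5 kcal/mol to the electronic barrier of each of these steps gave the one in free energy to within 2.5 kcal/mol in at least four cases in five: the margin to keep. Checked on this step itself: 57.7 kcal/mol from the rule, 58.8 kcal/mol from the calculation, a distance of 1.1 kcal/mol, inside the margin.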